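In the reaction as drawn, `c1ccccc1C[N:2]1[C@H](CCC1)CNC(c1cccc(c1OC)OC)=O.C([CH2:3][Br:4])=C>>C=C[CH2:3][N@+:2]1(Cc2ccccc2)CCC[C@@H]1CNC(=O)c1cccc(OC)c1OC.[Br-:4]`, the reacting nitrogen N2 has three carbon neighbours: the methylene of a benzyl group and two carbons of its ring. That ring is saturated and five-membered, with one nitrogen. One of the two ring carbons on N2 carries a side chain, a methylene joined to the nitrogen of an amide, and the carbonyl of that amide stands on a benzene ring with two adjacent methoxy groups. In the allyl bromide, C3 is a methylene bearing Br4 and a vinyl group. As drawn, the step is a substitution of halide by a tertiary amine. The bond N2-C3 forms and C3-Br4 breaks, in the same step. In the product, N2 bears four carbon substituents and is drawn as a cation, with a defined configuration, and Br4 appears as bromide.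

Three pictures carry this discussion: the reactants, the saddle point and the products. Nothing between them enters it. How long are the two bonds at the transition state, set beside their lengths on either side? For reference, the calculation shows C3-Br4 at 1.96 Å at the start of the path and N2-C3 measuring 1.52 Å at the end of the path. The computed geometry has an N2-C3 separation of 2.02 Å and C3-Br4 at 2.57 Å in the transition structure. What angle do N2 and Br4 make at C3? The same structure shows an angle N2-C3-Br4 of 160° at the saddle point.

For the next questions, GFN2-xTB gave charges and Wiberg bond orders. How much bonding does C3 share with N2 and with Br4 in the transition state? The answer lies in a bond order of 0.35 for N2-C3 in the transition state and a bond order of 0.44 for C3-Br4. Which of the two molecules gives up electrons, and which receives them? The substrate has given up charge at the saddle point, and the allyl bromide has taken up charge at the saddle point.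

The source of energies and geometries is the neural network potential OrbMol v2. Here gas-phase electronic energy is meant, measured from the separate molecules, unless noted. How high is the climb for this one step? The computation finds a barrier of 24.0 kcal/mol. A single starting conformer underlies the barrier. The potential aims to copy ωB97M-V/def2-TZVPD.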